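In `C=[C:4]1[O:7][C:3](=O)[C@:5]1(C)C(=O)N(C)C>>C=[C:4]=[O:7].CN(C)C(=O)[C:5](C)=[C:3]=O`, a methyl group and a dimethylamide group sit on C5, a ring carbon and the one stereocentre of the starting molecule. Next to C5 stand two further ring atoms: C4, which carries an exocyclic methylene group, and C3, the carbon of the lactone carbonyl group. The ring oxygen O7 links C3 to C4. The starting molecule is a beta-lactone, its four-membered ring made of three carbons and one oxygen. The ring comes apart across two opposite sides: C5-C4 breaks and C3-O7 breaks, and two separate molecules leave. One is the parent ketene, in which O7-C4 rises to a double bond and C4 now bears two double bonds, one to its methylene carbon and one to O7. The other is a ketene with two substituents, in which C5-C3 rises to a double bond and C3 now bears two double bonds, one to C5 and one to its carbonyl oxygen. C5 now has three neighbours and is a stereocentre no longer.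

Of this reaction's class 54 reactions are computed by us and summarised on a card (the numbers of one class's reactions, counted together); each is, as drawn, a [2+2] cycloreversion of a 4-alkylidene beta-lactone to two ketenes; without exception they start from a beta-lactone with no group at position 3 and an exocyclic double bond at position 4 whose outer carbon bears either one group or methyl and a second group, a 4-isopropylidene beta-lactone with one group at position 3, or a 4-methylene beta-lactone with methyl and a second group at position 3. Electronic energies throughout, at ωB97M-V/def2-TZVP//B3LYP-D3(BJ)/def2-SVP in the gas phase; barriers are measured from the minimum at the reactant end of the path. The card's barriers: median 49.7 kcal/mol; eight in ten from 45.1 kcal/mol to 54.1 kcal/mol. For a member left out, the estimate by the others' median lies 2.6 kcal/mol from its calculated barrier on the mean; it comes within two kcal/mol for 52% of the members. Without this reaction in the count the card's median, its estimate, is 49.6 kcal/mol. This reaction's calculated barrier is 50.6 kcal/mol. That lies inside the span of the card's middle eight tenths. The estimate came out 1.0 kcal/mol too low, a miss smaller than the card's mean error of 2.6 kcal/mol. At the saddle point, eight of ten of the card's reactions show C5-C4 at 1.61 Å to 1.77 Å; estimate 1.65 Å, calculation 1.77 Å; eight of ten of the card's reactions show C3-O7 at 2.32 Å to 2.46 Å; estimate 2.42 Å, calculation 2.29 Å.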